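Here is today's step: `C=C[C:6]#[N+:3][O-:9].CO[C:1]1=[CH:8]CCC1=O>>C=C[C:6]1=[N:3][O:9][C@@:1]2(OC)C(=O)CC[C@@H:8]12`. Which bonds have to be made, and which broken? Two bonds form, C6-C8 and O9-C1. Nothing breaks outright: C6-N3 drops to a double bond, and C8-C1 drops to a single bond.

Now read the partners. On the left stands a nitrile oxide, `C=C[C:6]#[N+:3][O-:9]`: a vinyl group on C6, a triple bond from C6 to N3, which carries a formal plus charge, and O9 at the end with a formal minus charge. Beside it stands the cyclopentenone `CO[C:1]1=[CH:8]CCC1=O`, a five-membered ring in which C1 carries a methoxy group, is double-bonded to C8 and is joined to the ring carbonyl carbon.

Which end goes where? The drawn product answers that. The carbon end of the nitrile oxide, C6, goes to C8, the ring carbon that carries a hydrogen, and the oxygen end, O9, goes to C1, the ring carbon with the methoxy group. What do you get? You get `C=C[C:6]1=[N:3][O:9][C@@:1]2(OC)C(=O)CC[C@@H:8]12`, where a new ring runs through C6, N3, O9, C1 and C8 and back to C6, and shares C8-C1 with the old ring. C1 now holds two oxygens, the methoxy oxygen and O9, and C8 keeps its hydrogen. Both are stereocentres as drawn. The formal charges on N3 and O9 are gone. The vinyl group on C6, the ring carbonyl and the two ring methylene groups come through unchanged. At the saddle point the reacting atoms form a ring of five atoms: C6, N3, O9, C1 and C8.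

Energies are electronic, at B3LYP-D3(BJ)/def2-SVP; the barrier is counted from the complex of the two partners; each number in a solvent rests on single points at the gas-phase geometries and is set against the gas phase; 0.5 kcal/mol or less counts as about the same. For this saddle point the calculation gives a barrier of 10.3 kcal/mol in the gas phase. The conductor-like model raises the barrier by 1.1 kcal/mol in acetonitrile and raises it by 0.5 kcal/mol in toluene: the second counts as about the same as in the gas phase. SMD raises the barrier by 1.1 kcal/mol in acetonitrile and raises it by 0.9 kcal/mol in toluene. The conductor-like model and SMD lie within 0.5 kcal/mol of each other in the barrier, for each solvent. By charge is meant the IAO charge. The labelled atoms are C6, N3 and O9 of the nitrile oxide and C1 and C8 of the cyclopentenone ring: C6-C8 and O9-C1 form, C6-N3 drops to a double bond, and C8-C1 drops to a single bond. At the transition state the labelled atoms bear about as much charge, signs aside, as at the reactant end of the path. In every 100 steps computed alike whose labelled atoms bear about as much charge, signs aside, at the transition state, acetonitrile in the conductor-like model lowers the barrier in 51, raises it in 16 and leaves it about the same in 33: this step belongs to the 16 with the higher barrier; in SMD acetonitrile raises this step's barrier.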